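`C[C:7]#[N+:5][C-:6](c1ccc([N+](=O)[O-])cc1)[CH:2]=[CH2:4]`

As drawn, a methyl group sits on C7 and a phenyl ring carrying a nitro group para to its point of attachment sits on C6, in the reaction `C[C:7]#[N+:5][C-:6](c1ccc([N+](=O)[O-])cc1)[CH:2]=[CH2:4]>>C[C:7]1=[N:5][C:6](c2ccc([N+](=O)[O-])cc2)=[CH:2][CH2:4]1`. The step drawn here, read from left to right, is a 1,5-electrocyclisation of a C-vinyl nitrile ylide.

In the reactant, an open chain runs from C7 through N5 and C6 to C2 and C4. C7 carries the methyl group and is triply bonded to N5, which bears a formal positive charge. N5 is singly bonded to C6, which bears the formal negative charge, the nitrophenyl group and the vinyl group. The inner carbon of that vinyl group is C2, with one hydrogen, and its terminal methylene carbon is C4. The molecule is neutral overall, with two opposite formal charges on neighbouring atoms. The nitro group holds a further pair of opposite formal charges and stands outside the bonds that change. The chain ends, C7 and C4, are unbonded in the reactant.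

One bond forms: C7-C4. C6-C2, a single bond as drawn in the reactant, rises to a double bond. C2-C4 drops to a single bond. C7-N5 is drawn as a triple bond in the reactant and as a double bond in the product.

The product `C[C:7]1=[N:5][C:6](c2ccc([N+](=O)[O-])cc2)=[CH:2][CH2:4]1` is a five-membered ring closed by the new bond between C7 and C4. N5 and C6 carry no formal charge there, and C4 is a ring methylene group.

Geometries from B3LYP-D3(BJ)/def2-SVP; on them electronic energies in the gas phase, barriers from the reactant at its lowest located minimum. This step's barrier reads 11.8 kcal/mol at M06-2X/def2-TZVP and 9.0 kcal/mol at ωB97M-V/def2-TZVP, a move by -2.8 kcal/mol. The class's own record, 66 steps computed alike: a median move of -2.8 kcal/mol, eight of ten from -3.2 kcal/mol to -2.6 kcal/mol: this step lies inside that span. Add the class's median to a barrier at M06-2X/def2-TZVP: in eight of ten or more of these steps the sum lay within 0.4 kcal/mol of the barrier at ωB97M-V/def2-TZVP; on a next step of the class allow for as much. For this step the sum is 9.0 kcal/mol and the barrier at ωB97M-V/def2-TZVP 9.0 kcal/mol: 0.0 kcal/mol apart, within the allowance; without the median added the miss is 2.8 kcal/mol; this step is itself among the 66 steps counted.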